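`N#C/[C:3](=[CH:4]/[CH:2]=[CH2:9])[CH:5]=[CH2:8]>>N#C[C:3]1=[CH:5][CH2:8][CH2:9][CH:2]=[CH:4]1`

`c1ccc(/[C:3](=[CH:4]/[CH:2]=[CH2:9])[CH:5]=[CH2:8])cc1>>c1ccc([C:3]2=[CH:5][CH2:8][CH2:9][CH:2]=[CH:4]2)cc1`

The pair shown is made of two reactions of a single class: from left to right as drawn, a 6 pi electrocyclic ring closure each time.

One change separates the two structures: the cyano member has a cyano group on C3 where the phenyl member has a phenyl group. Left-hand side of each: an open-chain triene, with the carbons running C9, C2, C4, C3, C5, C8 and methylene ends at C9 and C8. Right-hand side of each: a cyclohexadiene, a ring of six carbons. What differs between the sides is told once here, since it is identical for both members. C9-C8 forms, and that new bond closes the ring. C9-C2, C4-C3 and C5-C8 each drop to a single bond. C2-C4 and C3-C5 each rise to a double bond. Now the place of the varied group. It stands on C3 on both sides of both reactions, so it sits directly on an atom whose bonds change: C3 is an end of C4-C3 and of C3-C5. Relative to the new bond it is further off, as C3 is two bonds from C8 and three from C9.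

Right-hand side less left-hand side, taken between the reactant and the product, each at its lowest located minimum: that is either member's reaction energy; in the solvent model no structure is relaxed again: reactants and products stand as optimised in the gas phase; lower means further towards the negative; at 1.0 kcal/mol or less apart, two reaction energies are too close to call; what is compared throughout is the electronic reaction energy at B3LYP-D3(BJ)/def2-SVP.

The cyano member has a reaction energy of -17.4 kcal/mol in the gas phase, the phenyl member one of -18.5 kcal/mol: a difference of 1.1 kcal/mol, and the phenyl member lies lower.

In a conductor-like polarizable continuum model of toluene the reaction energy of the cyano member is -17.2 kcal/mol and that of the phenyl member -18.2 kcal/mol: too close to call, the difference being 1.0 kcal/mol.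

Run the phenyl member's reaction forwards and the cyano member's backwards, on paper: the energy of that exchange is the phenyl member's reaction energy less the cyano member's.

The shifts from the gas phase to the conductor-like model of toluene are +0.2 kcal/mol (the cyano member) and +0.3 kcal/mol (the phenyl member); the difference between the two changes by 0.1 kcal/mol, from -1.1 kcal/mol to -1.0 kcal/mol.

In this class, where 108 pairs of 88 reactions are counted, the median shift of a reaction energy is 0.2 kcal/mol in size, the median change of a difference 0.1 kcal/mol; eight in ten differences change by 0.3 kcal/mol or less; for the 81 pairs that can be ranked in the gas phase, the ranking in the conductor-like model of toluene is the same in 77, reversed in none and too close to call in 4; this pair was itself counted.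

On a further pair from this class, the difference in the gas phase is kept as the estimate in the conductor-like model of toluene, with 0.3 kcal/mol either way covering eight cases out of ten; the ranking is kept in 77 of 81 ranked pairs; single reaction energies are shifted at least twice as much, 0.2 kcal/mol against 0.1 kcal/mol in the median; agreement between the two settings is counted; the accuracy of the continuum model is a separate matter.

The rule, applied to this pair, misses by 0.1 kcal/mol, within the 0.3 kcal/mol allowed; in the gas phase the lower reaction energy belongs to the phenyl member; in the conductor-like model of toluene the call is too close.

How often such an estimate holds was counted on some computed cases of the class; for further cases it may hold less often.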